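We begin with what the forecaster has to work from: the drawing, the list of changing bonds, the level and the medium. What it lacks is every number of the calculation. So we stand where it stands and read the drawing slowly. On the board we have `C[NH:6][C:9](C)(C)[C:3](N)=[O:4]>>C[NH:6][C:3]1(N)[O:4][C:9]1(C)C`.

On the left, C9 carries two methyl groups, the methylamino nitrogen N6 and the carbonyl carbon C3. C3 carries an amino group and the doubly bonded O4. On the right, N6 sits on C3, and C3, O4 and C9 make up a three-membered ring. Two bonds form, N6-C3 and C9-O4, and one breaks, C9-N6, while C3-O4 drops to a single bond. The methylamino group has moved from one carbon to its neighbour, and the oxygen has closed the ring.

The forecaster reasoned that a carbonyl pi bond would be sacrificed for a three-membered ring. It argued that the amino group on C3 could not make up for the lost amide conjugation. It concluded that the step should be strongly uphill. The forecaster inferred that the transition state should look like the product. At that point C9-N6 should be largely broken. C9-O4 should be substantially formed, with the ring nearly closed. It expected a late transition state. It also expected a barrier of the kind that a strongly endothermic skeletal rearrangement should have.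

Now we turn to the calculation, which locates a saddle point with a single imaginary frequency of 257i cm-1. Before we talk about any height, we fix how we count: barriers are counted from the minimum at the reactant end of the path; unless something else is named they are given in electronic energy, in the gas phase, at B3LYP-D3(BJ)/def2-SVP. Between the two ends of the step the calculation has a reaction energy of 33.0 kcal/mol in electronic energy between the minima at the two ends of the path at B3LYP-D3(BJ)/def2-SVP in the gas phase.

How high is the pass? One answer is a barrier in electronic energy above the minimum at the reactant end of the path at M06-2X/def2-TZVP//B3LYP-D3(BJ)/def2-SVP in the gas phase that comes to 80.9 kcal/mol. Beside it we write a barrier in electronic energy above the minimum at the reactant end of the path at ωB97M-V/def2-TZVP//B3LYP-D3(BJ)/def2-SVP in the gas phase that comes to 78.5 kcal/mol. The figure we keep for our home convention is a barrier in electronic energy above the minimum at the reactant end of the path at B3LYP-D3(BJ)/def2-SVP in the gas phase that comes to 76.3 kcal/mol. The blind forecast of 65.0 kcal/mol for the barrier in electronic energy above the minimum at the reactant end of the path at B3LYP-D3(BJ)/def2-SVP in the gas phase lies 11.3 kcal/mol under the calculated value.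

Next we look at the geometry, taking the breaking bond to begin with. It starts as C9-N6 at 1.47 Å at the reactant end of the path. The optimised saddle point has C9-N6 at 2.26 Å at the transition state. The forecast of 2.05 Å for C9-N6 is 0.21 Å shorter than the calculated value.

We move to the new bond of the ring, which ends as C9-O4 at 1.45 Å at the product end of the path. The optimised saddle point has C9-O4 at 2.26 Å at the transition state. The forecast of 1.95 Å for C9-O4 is 0.31 Å shorter than the calculated value.

The remaining new bond appears on the board as N6-C3 at 1.50 Å. Its final value is N6-C3 at 1.42 Å at the product end of the path.

How far has each bond travelled? For that we need a measure, and here the charges are IAO charges and the bond orders are of Wiberg's kind, in the IAO basis. The saddle point carries N6-C3 with a bond order of 0.84 at the transition state, C9-O4 with a bond order of 0.29 and C9-N6 with a bond order of 0.31. The old carbonyl bond stands as C3-O4 with a bond order of 1.21. As fractions of the whole change, N6-C3 stands at 81% of its change in bond order, and C9-O4 stands at 28% of its change in bond order. For the breaking bond, C9-N6 stands at 72% of its change in bond order. Across the set, on average the three forming and breaking bonds stand at 60% of their change in bond order. The blind forecast that the transition state would be late holds: the saddle point is late.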